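Here is the step as drawn: `c1ccc(SC[C@H](CN[C@@H]2COc3ccccc3SC2)C)[c:7](c1N)[O-:3].[CH3:5][Br:9]>>c1ccc([c:7](c1SC[C@@H](C)CN[C@H]1CSc2c(OC1)cccc2)[O:3][CH3:5])N.[Br-:9]` On the substrate, O3 carries the negative charge and sits on the ring carbon C7. The two ring carbons next to C7 carry the amino group and the sulfur of the side chain. Further out, that chain holds a methyl branch, a nitrogen with one hydrogen, and a seven-membered ring with oxygen and sulfur in it, fused to a benzene ring. None of those outer atoms has a bond that forms or breaks as drawn. On the other partner, C5 is a methyl carbon bearing three hydrogens and Br9.

The step is a halide displacement at carbon by an aryloxide.

One bond forms, O3-C5, and one breaks, C5-Br9. The negative charge sits on O3 in the reactants and on Br9 in the products. That leaves plain questions for anyone planning around this step. What do the two bonds look like at the transition state, which partner gives up electrons, and how high is the barrier?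

Take the lengths. The computed geometries have C5-Br9 of length 1.96 Å in the path's first minimum. Next come O3-C5 at 2.00 Å and C5-Br9 at 2.40 Å at the saddle, and then O3-C5 measuring 1.43 Å at the end of the path.

On bonding, Wiberg bond orders and charges stem from GFN2-xTB. How much of each bond is there at the saddle point? The computation finds an O3-C5 bond order of 0.35 at the transition state, beside a C5-Br9 bond order of 0.55. The bond holding the oxygen on the ring, drawn single on both sides, shows a C7-O3 bond order of 1.25.

And the electrons? The substrate has given up charge at the transition state, and the bromomethane has taken up charge at the transition state.

That leaves the height of the step. A neural network potential named OrbMol v2 gave both energies and geometries. Values are gas-phase electronic energy, measured from the complex of the two partners, except where stated. For this displacement the calculation comes out with a barrier of 17.1 kcal/mol. The barrier comes from a single initial conformer. The potential approximates ωB97M-V in def2-TZVPD.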